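`O=[S:9]1(=O)[CH2:4][CH:8]=[CH:6][C@@H:1]1c1cccc(F)c1>>O=[S:9]=O.Fc1cccc(/[CH:1]=[CH:6]\[CH:8]=[CH2:4])c1`

`O=[S:9]1(=O)[CH2:4][CH:8]=[CH:6][C@@H:1]1Cc1ccccc1>>O=[S:9]=O.c1ccc(C/[CH:1]=[CH:6]\[CH:8]=[CH2:4])cc1`

The pair shown is made of two reactions of a single class: from left to right as drawn, a cheletropic loss of sulfur dioxide from a 3-sulfolene to a diene each time.

The one change between the two structures is the group on C1: a 3-fluorophenyl ring in the 3-fluorophenyl member, a benzyl group in the benzyl member. On the left-hand side of each reaction stands a single molecule, a five-membered ring of one sulfur and four carbons, with two oxygens on the sulfur. On the right-hand side stand two molecules, sulfur dioxide and an open-chain diene. The bond changes are the same in both reactions. C4-S9 and C1-S9 are gone, which frees S9 from both carbons. C4-C8 rises to a double bond, C6-C1 rises to a double bond, and C8-C6 drops to a single bond. The diene chain runs C1, C6, C8, C4, with a methylene end at C4 and the varied group at C1. On both sides of the 3-fluorophenyl member, a ring carbon is bonded directly to C1, an atom whose bonds change, and the fluorine stands further off, at the meta position of that ring. On both sides of the benzyl member, a methylene carbon is bonded directly to C1, and the phenyl ring stands further off, on that methylene carbon.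

Structures are not part of the comparison: reactants and products are those of B3LYP-D3(BJ)/def2-SVP, and so are the harmonic frequencies; for both members the reaction energy is taken between the separate, relaxed molecules of the two sides, right-hand side less left-hand side; a difference of 1.0 kcal/mol or less is too close to call; above that, the lower reaction energy is the more negative or less positive one; the reaction energies compared come from the single level B3LYP-D3(BJ)/def2-SVP, for the gas phase; each free energy is that of ideal gases at 1 atm and 298.15 K; both reactions split one molecule into two; the entropy gained with the new free motion enters only the free energy, with a minus sign.

Taken in electronic energy, the reaction energy is 6.3 kcal/mol in the 3-fluorophenyl member's case and 10.3 kcal/mol in the benzyl member's, so that the 3-fluorophenyl member lies 4.0 kcal/mol lower.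

The 3-fluorophenyl member's reaction energy in free energy amounts to -9.8 kcal/mol, the benzyl member's to -7.3 kcal/mol, so that the 3-fluorophenyl member lies 2.5 kcal/mol lower.

Run the benzyl member's reaction forwards and the 3-fluorophenyl member's backwards, on paper: the energy of that exchange is the benzyl member's reaction energy less the 3-fluorophenyl member's.

The step from electronic energy to free energy changes the reaction energy of the 3-fluorophenyl member by -16.1 kcal/mol and that of the benzyl member by -17.6 kcal/mol; with its sign, the difference is +4.0 kcal/mol before and +2.5 kcal/mol after the change, 1.5 kcal/mol apart.

For this class the count runs over 365 pairs, which draw on 285 reactions: a reaction energy shifts by 16.4 kcal/mol in the median, a difference by 0.4 kcal/mol (sizes only); eight in ten differences change by 0.8 kcal/mol at most; 269 pairs can be ranked in electronic energy, and in free energy the ranking is unchanged in 248, reversed in none and lost, as too close, in 21; this pair was itself counted.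

Looking ahead to the next pair of this class, estimate the difference in free energy by the one in electronic energy; eight times out of ten the two lie within 0.8 kcal/mol; the lower member stays the lower in 248 of 269 pairs that can be ranked; the 0.4 kcal/mol of a difference compares with 16.4 kcal/mol for a reaction energy on its own: at least double; what is measured is the change of the kind of energy, not the error of the harmonic treatment.

This pair: a change of 1.5 kcal/mol in the difference, outside the 0.8 kcal/mol that covers eight pairs in ten; in electronic energy as in free energy, the lower reaction energy belongs to the 3-fluorophenyl member.

How often such an estimate holds was counted on some computed cases of the class; for further cases it may hold less often.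

On the same geometries the more reliable ωB97M-V/def2-TZVP gives electronic reaction energies of +15.9 kcal/mol for the 3-fluorophenyl member and +17.9 kcal/mol for the benzyl member. In free energy, by the same corrections as above, they become -0.2 kcal/mol for the 3-fluorophenyl member and +0.3 kcal/mol for the benzyl member, so there the two reaction energies are too close to rank.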